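Start at the reactant end of the path, with both molecules exactly as drawn and every bond where the drawing puts it. Here is the step you have in front of you, with labels on the reacting atoms: `C/[N+:9]([O-:4])=[CH:6]/c1cccs1.NC(=O)[CH:3]=[CH2:5]>>C[N:9]1[O:4][CH2:5][C@@H:3](C(N)=O)[C@@H:6]1c1cccs1`. Read the left side with me. In the left-hand molecule N9 carries a methyl group and a positive formal charge, and it is bonded to O4, which bears the negative charge. N9 is also double-bonded to C6, and C6 carries a hydrogen and the thiophene ring. In the other molecule C3 and C5 share a double bond; C3 bears the carbamoyl group, and C5 is a methylene end.

Now the right side. O4 is bonded to C5 and C6 to C3, so a five-membered ring closes through N9, O4, C5, C3 and C6. Two bonds form, C6-C3 and O4-C5. C6-N9 drops to a single bond, and so does C3-C5.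

The step drawn here, read from left to right, is a 1,3-dipolar cycloaddition of a nitrone to an alkene.

One note for you on the numbers ahead: unless the sentence names something else, read every energy as electronic energy at B3LYP-D3(BJ)/def2-SVP in the gas phase and every barrier as measured from the complex of the two partners. Also, charges are IAO charges and bond orders are Wiberg bond orders in the IAO basis.

Now follow the path toward the product end, and keep your eye on C6 and C3, and on O4 and C5. How far apart do these pairs stand on the climb? 25% of the way along the stretch of the path in which the bonds change, the electronic energy at B3LYP-D3(BJ)/def2-SVP in the gas phase lies 9.5 kcal/mol above the complex of the two partners; C6-C3 measures 2.58 Å (bond order 0.09), O4-C5 measures 2.21 Å (0.18).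

Where does the transition state lie? 57% of the stretch of the path in which the bonds change lies before the transition state. Judged by how far the bond changes have come at the transition state, 47% on average (under 40% early, over 60% late), the transition state is central; the per cent of the stretch says where it lies on the way, which is another measure. Along the path the bonds change in one stage.

How high is it? The calculation finds a barrier that comes to 17.6 kcal/mol in electronic energy above the complex of the two partners at B3LYP-D3(BJ)/def2-SVP in the gas phase. Beside it stands a barrier that comes to 18.4 kcal/mol in electronic energy above the complex of the two partners at ωB97M-V/def2-TZVP//B3LYP-D3(BJ)/def2-SVP in the gas phase.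

Look at the atoms at that point: N9, O4, C5, C3 and C6. The reacting atoms form a ring of five atoms there. The shape is endo, with the carbamoyl group as the reference group, and s-cis: the non-reacting carbonyl group on C3 has its oxygen on the same side of its bond to C3 as the double bond C3-C5.

What do C6-C3 and O4-C5 show on the way down? 98% of the way along the stretch of the path in which the bonds change, the electronic energy at B3LYP-D3(BJ)/def2-SVP in the gas phase lies 3.3 kcal/mol below the complex of the two partners; C6-C3 measures 1.71 Å (bond order 0.85), O4-C5 measures 1.48 Å (0.91). From the point at 98% of that stretch the energy has 5.4 kcal/mol yet to fall to the minimum at the product end of the path. For the step as a whole you have a reaction energy of -8.7 kcal/mol in electronic energy between the minima at the two ends of the path at B3LYP-D3(BJ)/def2-SVP in the gas phase. B3LYP-D3(BJ)/def2-SVP puts this step's reaction energy too high: on the same geometries ωB97M-V/def2-TZVP gives -17.8 kcal/mol.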